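A: Start from `N#[C:6][CH:7]1[C-:9]=[NH+:5]N=[C:2]1O`, a ring of five atoms. C7 is a saturated ring carbon that carries one hydrogen and the cyano group through C6. On one side of it sits C2, which bears the hydroxyl group; on the other sits C9, drawn with a negative charge and double-bonded to the protonated N5.

B: And the product?

A: `N#[C:6][c:9]1[nH:5]n[c:2](O)[cH:7]1`. The cyano carbon has moved to the neighbouring ring atom: C9-C6 forms and C7-C6 breaks. At the transition state C6, C7 and C9 form a ring of three atoms.

B: How high is the barrier for that shift, and what does it come to in time?

A: On the convention, what follows is free energy (low modes after Grimme, 1 M) at ωB97M-V/def2-TZVP on geometries from B3LYP-D3(BJ)/def2-SVP in the gas phase wherever nothing else is named, with each barrier counted from the minimum at the reactant end of the path. The shift of the cyano group has a 28.6 kcal/mol barrier in free energy (low modes after Grimme, 1 M) above the minimum at the reactant end of the path at ωB97M-V/def2-TZVP//B3LYP-D3(BJ)/def2-SVP in the gas phase.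

B: Say what the two derived quantities are.

A: The rate constant is what transition state theory gives for that barrier at one temperature, for the gas phase. The half-life is the time after which half of the starting molecules are left at that rate constant.

B: The numbers, then.

A: The theory gives an Eyring rate constant of 7.0 x 10^-9 s-1 at 298.15 K (25 °C), from the free energy (low modes after Grimme, 1 M) barrier carried to that temperature. That yields a half-life of 3.1 y at 298.15 K (25 °C), from the free energy (low modes after Grimme, 1 M) barrier carried to that temperature. Such a time is counted in years.

B: And the other temperature?

A: There the calculation has an Eyring rate constant of 1.2 x 10^-5 s-1 at 353 K (80 °C), from the free energy (low modes after Grimme, 1 M) barrier carried to that temperature, which corresponds to a half-life of 15.5 h at 353 K (80 °C), from the free energy (low modes after Grimme, 1 M) barrier carried to that temperature. That is a span of hours. The same treatment arrives at a temperature of 105 °C at which the half-life comes to one hour.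

B: How firmly do these times stand?

A: None of these times is sharper than the barrier behind it, and a barrier at this level may be off by 3 to 5 kcal/mol, which at room temperature is a factor of about 160 to 4,600 in rate.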